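I begin with the groups on the reacting atoms in `CC(=O)OC[C:4](=[O:5])[Si:9](C)(C)C>>CC(=O)OC[C:4][O:5][Si:9](C)(C)C`. Three methyl groups sit on Si9. Si9 sits on C4. C4 is a carbonyl carbon with O5 as its oxygen. Its other neighbour is a methylene carbon. That methylene carries the ester group through the ester's single-bonded oxygen.

As drawn, from left to right, this step is a 1,2-shift of silicon from carbon to oxygen in an acylsilane.

I count the changes next. Si9-O5 forms. Si9-C4 breaks. C4-O5 drops to a single bond. On the right, C4 keeps two neighbours, the methylene carbon and O5. O5 now carries the silicon.

What would one expect from the structures alone? The forecaster pictured one transition state with Si9 bonded to C4 and O5 at once. It expected the path to run in one stage. The forecaster reasoned that the oxygen lone pairs could reach silicon while Si9-C4 was still short. It expected Si9-O5 to form before Si9-C4 breaks. The forecaster reasoned that the product would lie well above the reactant. It expected a late transition state that would resemble the product. The forecaster guessed a figure for the barrier as well.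

Now the path. What follows is electronic energy at B3LYP-D3(BJ)/def2-SVP in the gas phase wherever nothing else is named, with each barrier counted from the minimum at the reactant end of the path. By bond order is meant the Wiberg bond order in the IAO basis, by charge the IAO charge. I fix on Si9 and its distances to O5 and C4. 2% into the stretch of the path in which the bonds change, the electronic energy at B3LYP-D3(BJ)/def2-SVP in the gas phase stands at 26.7 kcal/mol above the minimum at the reactant end of the path; Si9-O5 is 2.24 Å long (bond order 0.11), Si9-C4 is 1.94 Å long (0.77).

Where does the transition state lie? The transition state comes at 38% of the stretch of the path in which the bonds change. The blind forecast that the transition state would be late does not hold: the two forming and breaking bonds have made 52% of their change in bond order at the transition state, on average: by that measure (under 40% early, over 60% late) it is central; where it lies on the way, in per cent of the stretch, is another measure.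

How high is the climb? The calculation gives a barrier of 30.4 kcal/mol in electronic energy above the minimum at the reactant end of the path at ωB97M-V/def2-TZVP//B3LYP-D3(BJ)/def2-SVP in the gas phase. Along the path itself I have a barrier of 37.4 kcal/mol in electronic energy above the minimum at the reactant end of the path at B3LYP-D3(BJ)/def2-SVP in the gas phase. The blind forecast of 30.0 kcal/mol for the barrier in electronic energy above the minimum at the reactant end of the path at B3LYP-D3(BJ)/def2-SVP in the gas phase was 7.4 kcal/mol too low.

Where along the stretch do Si9-O5 and Si9-C4 change? Si9-O5 is half changed at 33% of the stretch of the path in which the bonds change, and Si9-C4 is half changed at 41% of that stretch. The blind forecast that Si9-O5 would change before Si9-C4 along the path has the numbers leaning for it: they put Si9-O5 ahead, though not by enough on every measure for a firm call.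

I return to Si9 at a second point of the stretch and read O5 and C4 again. 51% into the stretch of the path in which the bonds change, the electronic energy at B3LYP-D3(BJ)/def2-SVP in the gas phase stands at 36.8 kcal/mol above the minimum at the reactant end of the path; Si9-O5 is 1.83 Å long (bond order 0.48), Si9-C4 is 2.14 Å long (0.33). At 51% of that stretch the path is not yet at its end: the energy there lies 7.1 kcal/mol above the minimum at the product end of the path. The step carries a reaction energy of 29.7 kcal/mol in electronic energy between the minima at the two ends of the path at B3LYP-D3(BJ)/def2-SVP in the gas phase. The blind forecast that the path would run in one stage holds: along the path the bonds change in one stage.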